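What do you mean by "the barrier" of this step, when one saddle point seems to come with so many numbers?

Begin with the bonds in `C[Si](C)(C)OC[C:1]#[CH:7].C[S:6][OH:5]>>C[Si](C)(C)OC[C:1](=[CH2:7])[S@@:6](C)=[O:5]`: C7-H5 and C1-S6 form, and O5-H5 breaks. H5 leaves O5 for C7 and S6 joins C1, so the triple bond between C1 and C7 ends up double, as does the single bond between O5 and S6. As drawn, from left to right, this step is a syn addition of a sulfenic acid to an alkyne over five centres, giving the vinyl sulfoxide.

Two questions are open. How high does this saddle point stand? And how does that height read once we change the kind of energy, the level and the medium?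

Unless something else is named, an energy here is an electronic energy at ωB97M-V/def2-TZVP on geometries from B3LYP-D3(BJ)/def2-SVP in the gas phase, and a barrier is counted from the separated molecules. On that footing the calculation places the saddle point at an 11.6 kcal/mol barrier above the separated molecules, in electronic energy at ωB97M-V/def2-TZVP//B3LYP-D3(BJ)/def2-SVP in the gas phase.

Now walk through the kinds of energy. Zero-point energy comes in next, with a 10.1 kcal/mol barrier above the separated molecules, in electronic energy with zero-point energy at ωB97M-V/def2-TZVP//B3LYP-D3(BJ)/def2-SVP in the gas phase. Enthalpy then brings a 9.5 kcal/mol barrier above the separated molecules, in enthalpy at ωB97M-V/def2-TZVP//B3LYP-D3(BJ)/def2-SVP in the gas phase. For free energy, the step has a 22.1 kcal/mol barrier above the separated molecules, in free energy (harmonic, 1 atm) at ωB97M-V/def2-TZVP//B3LYP-D3(BJ)/def2-SVP in the gas phase.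

The treatment of low modes after Grimme places each vibration's entropy between that of a harmonic oscillator and that of a free rotor, nearer the rotor the softer the vibration, and it leaves zero-point energy and enthalpy harmonic. Treated that way, the step has a 23.1 kcal/mol barrier above the separated molecules, in free energy (low modes after Grimme, 1 atm) at ωB97M-V/def2-TZVP//B3LYP-D3(BJ)/def2-SVP in the gas phase.

The standard state comes next, and with it we reach a 20.3 kcal/mol barrier above the separated molecules, in free energy (harmonic, 1 M) at ωB97M-V/def2-TZVP//B3LYP-D3(BJ)/def2-SVP in the gas phase. Beside it stands a 21.2 kcal/mol barrier above the separated molecules, in free energy (low modes after Grimme, 1 M) at ωB97M-V/def2-TZVP//B3LYP-D3(BJ)/def2-SVP in the gas phase.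

Now keep the geometries and change the level. One set of structures, the saddle point and the minima on both sides as optimised at B3LYP-D3(BJ)/def2-SVP, gives a barrier in electronic energy above the separated molecules in the gas phase of 5.7 kcal/mol at B3LYP-D3(BJ)/def2-SVP, 14.5 kcal/mol at M06-2X/6-311+G(d,p), 12.2 kcal/mol at M06-2X/def2-TZVP, 10.9 kcal/mol at ωB97X-D/def2-SVP and 11.6 kcal/mol at ωB97M-V/def2-TZVP.

Three shifts belong here, each counted from the geometry's own level. Going from B3LYP-D3(BJ)/def2-SVP to M06-2X/6-311+G(d,p)//B3LYP-D3(BJ)/def2-SVP, in electronic energy in the gas phase, raises the barrier, counted from the separated molecules, by 8.8 kcal/mol. With the other basis set of that functional, going from B3LYP-D3(BJ)/def2-SVP to M06-2X/def2-TZVP//B3LYP-D3(BJ)/def2-SVP, in electronic energy in the gas phase, raises the barrier, counted from the separated molecules, by 6.5 kcal/mol. With a third functional, going from B3LYP-D3(BJ)/def2-SVP to ωB97X-D/def2-SVP//B3LYP-D3(BJ)/def2-SVP, in electronic energy in the gas phase, raises the barrier, counted from the separated molecules, by 5.2 kcal/mol.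

The medium comes last, through two continuum models for each of two solvents. Going from the gas phase to a conductor-like polarizable continuum model of acetonitrile at B3LYP-D3(BJ)/def2-SVP, in electronic energy, raises the barrier, counted from the separated molecules, by 2.5 kcal/mol. With the other model of that solvent, going from the gas phase to the SMD (solvation model based on density) continuum model of acetonitrile at B3LYP-D3(BJ)/def2-SVP, in electronic energy, raises the barrier, counted from the separated molecules, by 2.4 kcal/mol. For the second solvent, going from the gas phase to a conductor-like polarizable continuum model of toluene at B3LYP-D3(BJ)/def2-SVP, in electronic energy, raises the barrier, counted from the separated molecules, by 1.5 kcal/mol. With its other model, going from the gas phase to the SMD (solvation model based on density) continuum model of toluene at B3LYP-D3(BJ)/def2-SVP, in electronic energy, raises the barrier, counted from the separated molecules, by 1.4 kcal/mol.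

Finally, the step leads to `C=C(CO[Si](C)(C)C)[S@@](C)=O`. It shows a reaction energy between the minima at the two ends of the path, in electronic energy at B3LYP-D3(BJ)/def2-SVP in the gas phase that comes to -19.3 kcal/mol. It also shows a reaction energy between the minima at the two ends of the path, in electronic energy at ωB97M-V/def2-TZVP//B3LYP-D3(BJ)/def2-SVP in the gas phase that comes to -25.7 kcal/mol.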